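`COc1ccc([C:5]#[C:4][CH2:6][O:8][S@:7](C)=O)cc1`

At the reactant end of the path, the drawn connections are these: C6 is a methylene carbon bonded to C4 and O8, O8 is bonded to S7, and S7 also carries a methyl group and a second oxygen. C4 and C5 are joined by a triple bond, and C5 carries the benzene ring with its methoxy group. The reaction as drawn is `COc1ccc([C:5]#[C:4][CH2:6][O:8][S@:7](C)=O)cc1>>COc1ccc([C:5](=[C:4]=[CH2:6])[S@@:7](C)(=O)=[O:8])cc1`. The step drawn here, read from left to right, is a [2,3] rearrangement of a propargyl sulfinate to an allenyl sulfone.

Reading the two sides against each other, C5-S7 forms and C6-O8 breaks. In the drawn product C5 holds S7 and the benzene ring, C4 stands between two double bonds, one to C5 and one to C6, and O8 is doubly bonded to S7. The methyl group and the second oxygen stay on S7 on both sides of the drawing. The benzene ring stays on C5, and C6 stays on C4. At the transition state the reacting atoms form a ring of five atoms. Energies and distances lie outside the drawing, and the path supplies them.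

What follows is electronic energy at B3LYP-D3(BJ)/def2-SVP in the gas phase wherever nothing else is named, with each barrier counted from the minimum at the reactant end of the path. The bond orders are of Wiberg's kind, in the IAO basis. The atoms to look at along the way are C5 and S7 on the one side, C6 and O8 on the other. 3% into the stretch of the path in which the bonds change, the electronic energy at B3LYP-D3(BJ)/def2-SVP in the gas phase stands at 18.9 kcal/mol above the minimum at the reactant end of the path; C5-S7 is 2.57 Å long (bond order 0.06), C6-O8 is 1.49 Å long (0.89).

Where does the transition state lie on the way? The transition state lies at 33% of the stretch of the path in which the bonds change. How high does the path climb there? The path has a barrier of 32.7 kcal/mol in electronic energy above the minimum at the reactant end of the path at B3LYP-D3(BJ)/def2-SVP in the gas phase. Beside it stands a barrier of 32.5 kcal/mol in electronic energy above the minimum at the reactant end of the path at ωB97M-V/def2-TZVP//B3LYP-D3(BJ)/def2-SVP in the gas phase. How far have the bond changes come at that point? Judged by how far the bond changes have come at the transition state, 46% on average (under 40% early, over 60% late), the transition state is central; the per cent of the stretch says where it lies on the way, which is another measure. The path has a single stage.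

The same atoms are the ones to read again: C5 and S7, C6 and O8. 76% into the stretch of the path in which the bonds change, the electronic energy at B3LYP-D3(BJ)/def2-SVP in the gas phase stands at 17.9 kcal/mol above the minimum at the reactant end of the path; C5-S7 is 2.05 Å long (bond order 0.57), C6-O8 is 2.53 Å long (0.05). At 76% of that stretch the path is not yet at its end: the energy there lies 17.8 kcal/mol above the minimum at the product end of the path. The calculation gives a reaction energy in electronic energy between the minima at the two ends of the path at B3LYP-D3(BJ)/def2-SVP in the gas phase that comes to 0.1 kcal/mol. The def2-SVP basis is too small for the bonds of oxidised sulfur. With the geometries unchanged, a better level, ωB97M-V/def2-TZVP, gives this step a reaction energy of -13.1 kcal/mol. In electronic energy the step is therefore downhill, not uphill.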